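The bonds that have to be made and broken all run between the labelled atoms of `CC[C@@:6]1(C2OCCO2)[CH2:2][C:4](=O)[O:5]1>>CC[C:6](C1OCCO1)=[CH2:2].O=[C:4]=[O:5]`. The step drawn here, read from left to right, is a loss of carbon dioxide from a beta-lactone ([2+2] cycloreversion to an alkene).

Two bonds break: C2-C4 and C6-O5. The other two changes happen on bonds already present: C2-C6 rises to a double bond, and O5-C4 rises to a double bond. Nothing forms between atoms that were unbonded in the reactant, so the whole list of changes lies on the perimeter of one ring.

That ring has four members: C6, C2, C4 and O5. Going round it, C6 is joined to C2 and to O5. C2 is a methylene carbon, with two hydrogens and a bond to C4. C4 is the carbonyl carbon, and its unlabelled carbonyl oxygen points the ester group out of the ring as drawn; O5 is the ester's ring oxygen, closing back onto C6.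

C6 carries no hydrogen. Outside the ring it bears an ethyl group and a dioxolane ring, and it is a stereocentre as drawn. The dioxolane is a five-membered ring with two oxygens, attached through the carbon between those oxygens, and that carbon has one hydrogen. Neither substituent has a labelled atom, and none of their bonds changes in this step.

New on the right-hand side are two separate molecules. One is an alkene with a methylene end at C2, while C6 now bears the ethyl group and the dioxolane ring and is no longer a stereocentre. The other is carbon dioxide, with C4 double-bonded to O5 and to the former carbonyl oxygen.

In this class one molecule passes through the saddle point; level, geometries and harmonic frequencies: B3LYP-D3(BJ)/def2-SVP; an ideal gas, 298.15 K, 1 atm; barriers count from the reactant at its lowest located minimum. A Gibbs free energy of activation adds to the electronic barrier the changes in zero-point energy, thermal enthalpy and, times minus the temperature, entropy. 35.1 kcal/mol in electronic energy, 32.1 kcal/mol in free energy: a correction of -3.0 kcal/mol. One molecule keeps its translation and nearly all its rotation: the entropy term alone comes to -1.1 kcal/mol. Over 170 counted reactions of the class: a median of -2.9 kcal/mol, -3.4 kcal/mol to -2.3 kcal/mol for four in five; here it lies inside that range. For a further reaction of the class: its electronic barrier less 2.9 kcal/mol, margin 0.6 kcal/mol: enough in at least four of five counted reactions. For this reaction the median correction gives 32.2 kcal/mol, the computed barrier 32.1 kcal/mol: a gap of 0.1 kcal/mol, inside the margin.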